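`Oc1ccc(/[C:8]([CH:6]=[CH2:4])=[CH:11]/[CH:5]=[CH:2]\[CH3:9])cc1>>Oc1ccc([C:8](=[CH:6]/[CH3:4])/[CH:11]=[CH:5]\[CH:2]=[CH2:9])cc1`

`CCOC(=O)/[C:8]([CH:6]=[CH2:4])=[CH:11]/[CH:5]=[CH:2]\[CH3:9]>>CCOC(=O)[C:8](=[CH:6]/[CH3:4])/[CH:11]=[CH:5]\[CH:2]=[CH2:9]`

The pair shown is made of two reactions of a single class: from left to right as drawn, a [1,7]-sigmatropic hydrogen shift each time.

The single change between the two structures is the group on C8: a 4-hydroxyphenyl ring in the 4-hydroxyphenyl member, an ethoxycarbonyl group in the ethoxycarbonyl member. In both members the left-hand side is an open chain of seven carbon atoms, running C4, C6, C8, C11, C5, C2, C9, with a methylene end at C4 and a methyl end at C9. The right-hand side has a methyl end at C4 and a methylene end at C9. The C4-H9 bond forms and the C9-H9 bond breaks. C9-C2, C5-C11 and C8-C6 each rise to a double bond; C2-C5, C11-C8 and C6-C4 each drop to a single bond. On each side the group stands on C8, one of the atoms whose bonds change: the double bond at C8 runs to C11 on the left-hand side and to C6 on the right-hand side. The atom bonded to C8 is a ring carbon in the 4-hydroxyphenyl member and the carbonyl carbon in the ethoxycarbonyl member. C8 lies two bonds from C4, which bears the former H9 on the right-hand side, and four bonds from C9, which bears H9 on the left-hand side.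

Reactants and products keep the structures optimised at B3LYP-D3(BJ)/def2-SVP, at whichever level their energy is computed; two reaction energies within 1.0 kcal/mol of each other are too close to call; otherwise the more negative one is named as the lower; gas phase and electronic energy are common to the four reaction energies; for both members the reaction energy is taken between the reactant and the product, each at its lowest located minimum, right-hand side less left-hand side.

The 4-hydroxyphenyl member has a reaction energy of 2.8 kcal/mol at B3LYP/def2-SVP, the ethoxycarbonyl member one of 1.6 kcal/mol; the difference comes to 1.2 kcal/mol, and the lower value belongs to the ethoxycarbonyl member.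

At B3LYP-D3(BJ)/def2-SVP the 4-hydroxyphenyl member shows a reaction energy of 1.6 kcal/mol, the ethoxycarbonyl member one of 0.6 kcal/mol: too close to call, the difference being 1.0 kcal/mol.

The ethoxycarbonyl member's reaction energy less the 4-hydroxyphenyl member's equals the energy of an exchange on paper, in which the ethoxycarbonyl member's reaction runs forwards and the 4-hydroxyphenyl member's backwards.

The 4-hydroxyphenyl member's reaction energy shifts by -1.2 kcal/mol between B3LYP/def2-SVP and B3LYP-D3(BJ)/def2-SVP; the ethoxycarbonyl member's shifts by -1.0 kcal/mol; that takes the difference from -1.2 kcal/mol to -1.0 kcal/mol: a change of 0.2 kcal/mol.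

For this class the count runs over 164 pairs, which draw on 66 reactions: signs aside, the median is 1.1 kcal/mol for a reaction energy's shift and 0.3 kcal/mol for a difference's change, and 0.7 kcal/mol bounds the change in eight pairs out of ten; 92 pairs can be ranked at B3LYP/def2-SVP, and at B3LYP-D3(BJ)/def2-SVP the ranking is unchanged in 82, reversed in none and lost, as too close, in 10; this pair is part of that count.

For one more pair from the class, carry the difference at B3LYP/def2-SVP over unchanged; eight times out of ten the difference at B3LYP-D3(BJ)/def2-SVP lies within 0.7 kcal/mol of that; of the 92 ranked pairs the ranking survives in 82; for a single reaction energy the median shift is 1.1 kcal/mol, two times the difference's 0.3 kcal/mol or more; what is measured is the change of level, not the error of either level.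

For this pair the rule is off by 0.2 kcal/mol, a miss within the 0.7 kcal/mol that covers eight pairs in ten; and a ranking is possible at B3LYP/def2-SVP (the ethoxycarbonyl member lower) but not at B3LYP-D3(BJ)/def2-SVP.

How often such an estimate holds was counted on some computed cases of the class; for further cases it may hold less often.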